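`CC(=O)/[C:1](C)=[S+:8]/[O-:5].FC(F)(F)C[C:3]#[CH:2]`

We begin with the ring of atoms in which the bonds change: five atoms, C1, S8, O5, C2 and C3. We write the whole step on the board so that each of them has its place: `CC(=O)/[C:1](C)=[S+:8]/[O-:5].FC(F)(F)C[C:3]#[CH:2]>>CC(=O)[C@:1]1(C)[S:8][O:5][CH:2]=[C:3]1CC(F)(F)F`. The step drawn here, read from left to right, is a 1,3-dipolar cycloaddition of a sulfine (a thiocarbonyl oxide) to an alkyne. This sulfine has two forms, and this step starts from the one with the larger group on carbon across from the oxygen; its barrier and reaction energy count from that form alone.

Let us read the left-hand side slowly. In `CC(=O)/[C:1](C)=[S+:8]/[O-:5]`, C1 carries a methyl group and an acetyl group, and a double bond joins it to S8. S8 bears the formal positive charge, and O5, bonded to S8, bears the formal negative charge. In `[CH:2]#[C:3]CC(F)(F)F`, a triple bond joins C3 and C2. C2 is the terminal carbon and carries a hydrogen; C3 carries a methylene group, and that methylene carries the trifluoromethyl group.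

Now we turn to the right-hand side. C1 is bonded to C3 and O5 is bonded to C2, so a ring closes through S8. Two bonds form, C1-C3 and O5-C2. C1-S8 drops to a single bond. C3-C2 is drawn triple on the left and double on the right. S8-O5 is drawn single on both sides.

Two conventions go on the board at this point: unless something else is named, barriers are counted from the complex of the two partners and given in electronic energy, in the gas phase, at B3LYP-D3(BJ)/def2-SVP, and by bond order is meant the Wiberg bond order in the IAO basis, by charge the IAO charge.

We have two things to settle, the place of the transition state and the height of the climb to it. Where does the transition state lie? The transition state is reached at 38% of the stretch of the path in which the bonds change. The atoms to watch there are C1 and C3, and O5 and C2. Once 38% of the stretch of the path in which the bonds change lies behind, the electronic energy at B3LYP-D3(BJ)/def2-SVP in the gas phase has come to 23.0 kcal/mol above the complex of the two partners; C1-C3 measures 2.33 Å (bond order 0.29), O5-C2 measures 2.03 Å (0.36).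

How high is the climb? It comes out as a barrier of 23.0 kcal/mol at B3LYP-D3(BJ)/def2-SVP in the gas phase, in electronic energy, above the complex of the two partners. Beside it stands a barrier of 31.4 kcal/mol at ωB97M-V/def2-TZVP//B3LYP-D3(BJ)/def2-SVP in the gas phase, in electronic energy, above the complex of the two partners.

And how far have the two forming bonds come at the transition state? The two forming bonds have made 31% of their change in bond order at the transition state, on average: by that measure (under 40% early, over 60% late) it is early; where it lies on the way, in per cent of the stretch, is another measure.

The path has a single stage. We walk on along the path, with our eyes on C1-C3 and O5-C2 again. Once 98% of the stretch of the path in which the bonds change lies behind, the electronic energy at B3LYP-D3(BJ)/def2-SVP in the gas phase has come to 35.2 kcal/mol below the complex of the two partners; C1-C3 measures 1.67 Å (bond order 0.90), O5-C2 measures 1.40 Å (1.05).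

From the point at 98% of that stretch the energy has 15.4 kcal/mol yet to fall to the minimum at the product end of the path. The calculation gives a reaction energy of -50.6 kcal/mol at B3LYP-D3(BJ)/def2-SVP in the gas phase, in electronic energy, between the minima at the two ends of the path. A basis as small as def2-SVP describes oxidised sulfur poorly. On the same geometries the more reliable ωB97M-V/def2-TZVP gives this step a reaction energy of -42.2 kcal/mol.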